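Two bonds have to break in `COC(=O)[C:8]1=[C:1](c2ccccc2F)[CH2:5][S:3](=O)(=O)[CH2:6]1>>COC(=O)[C:8]([C:1](c1ccccc1F)=[CH2:5])=[CH2:6].O=[S:3]=O`: C5-S3 and C6-S3, the two links between the sulfur and the ring carbons. C5-C1 rises to a double bond. C8-C6 rises to a double bond. C1-C8 drops to a single bond. The drawing shows a five-membered ring of S3, C5, C1, C8 and C6, with the ester group on C8 and the ortho-fluorophenyl ring on C1. The sulfur leaves with its two oxygens as sulfur dioxide, and the four carbons stay behind as an open chain.

The step drawn here, read from left to right, is a cheletropic loss of sulfur dioxide from a 3-sulfolene to a diene.

I want a number for this step. How high is the barrier, and what is the energy balance between the two sides? How far apart do those numbers stand from one level to the next?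

The saddle point and the minima on both sides were optimised at B3LYP-D3(BJ)/def2-SVP, and each other level here is a single point on those geometries. For the first numbers, barriers are counted from the reactant at its lowest located minimum; unless something else is named they are given in electronic energy, in the gas phase, at B3LYP-D3(BJ)/def2-SVP. For the climb to the saddle point, the calculation gives a barrier in electronic energy above the reactant at its lowest located minimum at B3LYP-D3(BJ)/def2-SVP in the gas phase that comes to 20.6 kcal/mol. The other end of the step, the diene and sulfur dioxide apart from each other, comes with a reaction energy in electronic energy between the separate, relaxed molecules of the two sides at B3LYP-D3(BJ)/def2-SVP in the gas phase that comes to 10.3 kcal/mol.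

Keep the basis set, change the functional, and on the same geometries the climb comes out as a barrier in electronic energy above the reactant at its lowest located minimum at ωB97X-D/def2-SVP//B3LYP-D3(BJ)/def2-SVP in the gas phase that comes to 29.3 kcal/mol. The two sides stand at a reaction energy in electronic energy between the separate, relaxed molecules of the two sides at ωB97X-D/def2-SVP//B3LYP-D3(BJ)/def2-SVP in the gas phase that comes to 13.9 kcal/mol. Set against B3LYP-D3(BJ)/def2-SVP, ωB97X-D/def2-SVP//B3LYP-D3(BJ)/def2-SVP raises the barrier, counted from the reactant at its lowest located minimum, by 8.7 kcal/mol, both in electronic energy in the gas phase.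

Keep that functional, change the basis set, and on the same geometries the climb comes out as a barrier in electronic energy above the reactant at its lowest located minimum at ωB97X-D/6-311+G(d,p)//B3LYP-D3(BJ)/def2-SVP in the gas phase that comes to 30.0 kcal/mol. The balance of the two sides comes with a reaction energy in electronic energy between the separate, relaxed molecules of the two sides at ωB97X-D/6-311+G(d,p)//B3LYP-D3(BJ)/def2-SVP in the gas phase that comes to 13.9 kcal/mol. Set against B3LYP-D3(BJ)/def2-SVP, ωB97X-D/6-311+G(d,p)//B3LYP-D3(BJ)/def2-SVP raises the barrier, counted from the reactant at its lowest located minimum, by 9.3 kcal/mol, both in electronic energy in the gas phase.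

Change both functional and basis set, and on those geometries the saddle point stands at a barrier in electronic energy above the reactant at its lowest located minimum at ωB97M-V/def2-TZVP//B3LYP-D3(BJ)/def2-SVP in the gas phase that comes to 34.2 kcal/mol. The products come with a reaction energy in electronic energy between the separate, relaxed molecules of the two sides at ωB97M-V/def2-TZVP//B3LYP-D3(BJ)/def2-SVP in the gas phase that comes to 18.7 kcal/mol. Set against B3LYP-D3(BJ)/def2-SVP, ωB97M-V/def2-TZVP//B3LYP-D3(BJ)/def2-SVP raises the barrier, counted from the reactant at its lowest located minimum, by 13.6 kcal/mol, both in electronic energy in the gas phase.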